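Start with the drawing alone, and take nothing beyond it on trust: `CCC[C:8]1=[CH:4][C@@H:6]([B:9](OC)OC)[CH:1]=[CH:2]1>>CCC[C:8]1=[CH:2][C@H:1]([B:9](OC)OC)[CH:6]=[CH:4]1`. The ring holds five carbon atoms. C6 carries the boron atom B9, and B9 carries two methoxy groups. C6 is bonded to C4 and to C1. C1 is double-bonded to C2, and C4 is double-bonded to C8, the carbon that bears a propyl group. As drawn, B9-C1 forms and B9-C6 breaks. Around the ring, C6-C4 rises to a double bond, C2-C8 rises to a double bond, C1-C2 drops to a single bond and C8-C4 drops to a single bond.

The step drawn here, read from left to right, is a [1,5]-sigmatropic shift of a boryl group around a cyclopentadiene ring. The two sides of this step are mirror images of one molecule, which a drawing without stereo marks does not show: the step is degenerate.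

What might one expect from the structures alone? The forecaster reasoned that the two ends of the step were equivalent, and it concluded that the transition state should lie midway. The forecaster pictured B9 bridging C6 and C1 at that point. It reasoned that B9-C1 would form at the same rate as B9-C6 would break. The forecaster expected a single smooth stage through one transition state, with no intermediate. The forecaster argued that the methoxy groups on B9 would weaken the pull of the empty boron orbital on the ring, and that the barrier should therefore carry a penalty over an ordinary allylic boron shift.

Now to check all of this against the atoms. From here on, energies are given in electronic energy at B3LYP-D3(BJ)/def2-SVP in the gas phase, unless something else is named, and a barrier is counted from the minimum at the reactant end of the path. The charges are IAO charges and the bond orders are of Wiberg's kind, in the IAO basis.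

How far apart are B9 and C1 on the way up? 25% into the stretch of the path in which the bonds change, the electronic energy at B3LYP-D3(BJ)/def2-SVP in the gas phase stands at 7.1 kcal/mol above the minimum at the reactant end of the path; B9-C1 is 2.10 Å long (bond order 0.17), B9-C6 is 1.63 Å long (0.79).

And where does the transition state lie? The transition state lies at 52% of the stretch of the path in which the bonds change. The blind forecast that the transition state would be central holds: judged by how far the bond changes have come at the transition state, 52% on average (under 40% early, over 60% late), the transition state is central; the per cent of the stretch says where it lies on the way, which is another measure.

Now the bonds at B9. B9-C1 is half changed at 49% of the stretch of the path in which the bonds change, and B9-C6 is half changed at 53% of that stretch. The blind forecast that the two bonds would change together along the path is left without a verdict here.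

How high is the barrier? The calculation gives a barrier of 14.5 kcal/mol in electronic energy above the minimum at the reactant end of the path at ωB97M-V/def2-TZVP//B3LYP-D3(BJ)/def2-SVP in the gas phase. For the path's own level it comes out as a barrier of 13.9 kcal/mol in electronic energy above the minimum at the reactant end of the path at B3LYP-D3(BJ)/def2-SVP in the gas phase. The blind forecast of 27.0 kcal/mol for the barrier in electronic energy above the minimum at the reactant end of the path at B3LYP-D3(BJ)/def2-SVP in the gas phase lies 13.1 kcal/mol over the calculated value.

How many stages does the path have? The blind forecast that the path would run in one stage holds: the path runs in one stage.

What remains of B9-C6 on the way down? 97% into the stretch of the path in which the bonds change, the electronic energy at B3LYP-D3(BJ)/def2-SVP in the gas phase stands at 3.8 kcal/mol above the minimum at the reactant end of the path; B9-C1 is 1.61 Å long (bond order 0.83), B9-C6 is 2.25 Å long (0.11). At 97% of that stretch the path is not yet at its end: the energy there lies 2.6 kcal/mol above the minimum at the product end of the path. Next comes a reaction energy in electronic energy between the minima at the two ends of the path at B3LYP-D3(BJ)/def2-SVP in the gas phase that comes to 1.2 kcal/mol.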